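Read as drawn, each of the two molecules carries one substituent on a reacting atom. In `CCC[C:1]#[N+:6][S-:2]` a propyl group stands on C1, and C1 is joined by a triple bond to N6, which is bonded in turn to the terminal sulfur S2. N6 has a formal positive charge and S2 a formal negative charge. The three atoms C1, N6 and S2 make an unbranched chain, with the propyl group at one end and a sulfur with no substituent at the other. In `CC(=O)[C:7]#[CH:5]` a carbon-carbon triple bond joins C5 and C7. C5 is the terminal carbon and carries one hydrogen. C7 carries an acetyl group, attached through its carbonyl carbon, and the oxygen and the methyl group of that acetyl group stand on this carbonyl carbon.

The two molecules join at both ends of the three-atom chain. The new bond C1-C5 forms between the carbon with the propyl group and the terminal carbon of the triple bond, and the new bond S2-C7 forms between the sulfur and the carbon with the acetyl group. Two bonds form, and none breaks. C1-N6 and C5-C7, each drawn as a triple bond in its reactant, both become bonds of the new ring.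

The product `CCC[c:1]1[cH:5][c:7](C(C)=O)[s:2][n:6]1` is an isothiazole, a five-membered ring. Going round it, one meets C1, N6, S2, C7 and C5, with nitrogen and sulfur still bonded to each other. The propyl group stays on C1, between whose ring neighbours N6 and C5 it is attached. The acetyl group stays on C7, whose ring neighbours are S2 and C5. C5 keeps its hydrogen and stands between the two substituted ring carbons.

A card of this reaction's class is counted over 41 reactions that we have computed ourselves, each with a path that joins its two ends; each is, as drawn, a 1,3-dipolar cycloaddition of a nitrile sulfide to an alkyne; all of them are computed here along the path that bonds the substituted carbon of the alkyne to the sulfur end of the dipole, and pair a nitrile sulfide with a terminal alkyne. The level is ωB97M-V/def2-TZVP//B3LYP-D3(BJ)/def2-SVP in the gas phase, the energies are electronic, and a barrier counts from the separated molecules. The card's barriers have a median of 8.4 kcal/mol; eight of ten lie between 5.6 kcal/mol and 11.5 kcal/mol. With each member left out in turn, the median of the others misses its barrier by 1.9 kcal/mol on the mean and comes within two kcal/mol for 44% of them. Left out in its turn, this reaction is given 8.5 kcal/mol. Calculated, the barrier is 7.5 kcal/mol. Among the card's barriers this one lies inside the span that holds eight of ten. At 1.0 kcal/mol too high, the estimate's miss is smaller than the card's mean error of 1.9 kcal/mol. At the saddle point, C1-C5 measures 2.16 Å to 2.36 Å in eight of ten of the card's reactions, 2.24 Å by the card's estimate and 2.23 Å in the calculation; S2-C7 measures 2.71 Å to 3.32 Å in eight of ten of the card's reactions, 2.84 Å by the card's estimate and 2.91 Å in the calculation. As judged by how far its bonds have changed, the saddle point is early.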